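`C[C:1]#[N+:7][CH2-:8].C[C:9]#[C:6]c1c(F)c(F)c(F)c(F)c1F`

The two reactions differ in one group, the one on C6 of the alkyne partner: a pentafluorophenyl group in `CC#Cc1c(F)c(F)c(F)c(F)c1F`, a (methoxycarbonyl)methyl group in `CC#CCC(=O)OC`. The other partner, `[CH2-][N+]#CC`, is common to both. With labels on the reacting atoms, the pentafluorophenyl member is drawn as `C[C:1]#[N+:7][CH2-:8].C[C:9]#[C:6]c1c(F)c(F)c(F)c(F)c1F>>C[C:1]1=[N:7][CH2:8][C:6](c2c(F)c(F)c(F)c(F)c2F)=[C:9]1C`, and the (methoxycarbonyl)methyl member as `C[C:1]#[N+:7][CH2-:8].COC(=O)C[C:6]#[C:9]C>>COC(=O)C[C:6]1=[C:9](C)[C:1](C)=[N:7][CH2:8]1`. Two bonds form in the same step, C1-C9 and C8-C6, and the product ring closes through them. The varied group stands directly on C6, one end of the new bond C8-C6. In one member C6 is joined to a ring carbon of the pentafluorophenyl group, in the other to a methylene carbon that carries the ester group. C1-C9 forms at the neighbouring carbon, C9, which bears a methyl group. What does this exchange on C6 do to the barrier? And what differs between the two transition states, at the bond to C6 and at the bond to C9?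

Energies are given in electronic energy at ωB97M-V/def2-TZVP//B3LYP-D3(BJ)/def2-SVP in the gas phase, unless something else is named, and a barrier is counted from the complex of the two partners. For this exchange on C6, from the pentafluorophenyl member to the (methoxycarbonyl)methyl member the barrier in electronic energy above the complex of the two partners at ωB97M-V/def2-TZVP//B3LYP-D3(BJ)/def2-SVP in the gas phase goes up by 4.7 kcal/mol, from 11.0 kcal/mol to 15.7 kcal/mol.

The transition states come next, beginning with the bond that ends on the varied carbon. At C8-C6, C8-C6 at the transition state of the (methoxycarbonyl)methyl member, 2.53 Å, is shorter than that bond at the transition state of the pentafluorophenyl member, 2.64 Å. The bond at the neighbouring carbon is the next to look at. For C1-C9, C1-C9 at the transition state of the pentafluorophenyl member, 2.34 Å, is shorter than that bond at the transition state of the (methoxycarbonyl)methyl member, 2.46 Å. Each structure also has its own pair of distances to compare. C1-C9 at the transition state of the pentafluorophenyl member, 2.34 Å, is shorter than C8-C6, 2.64 Å. Beside it stands the other member: C8-C6 at the transition state of the (methoxycarbonyl)methyl member, 2.53 Å, is longer than C1-C9, 2.46 Å.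

For the next comparison, by bond order is meant the Wiberg bond order in the IAO basis, at B3LYP-D3(BJ)/def2-SVP. How much of their change in bond order have the two new bonds made at each saddle point? The mean share of their change in bond order that the two forming bonds have made at the transition state of the pentafluorophenyl member, 18%, and that at the transition state of the (methoxycarbonyl)methyl member, 18%, are about the same. On the position along the path, the transition state is early in both members. How evenly do the two bonds change? The synchronicity at the transition state of the (methoxycarbonyl)methyl member, 0.99, is larger than that at the transition state of the pentafluorophenyl member, 0.82. The calculation adds that C8-C6 and C1-C9 are about equally far along at the transition state of the (methoxycarbonyl)methyl member.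

Where the step ends comes next, at the ring products drawn above. The reaction energy in electronic energy between the minima at the two ends of the path at ωB97M-V/def2-TZVP//B3LYP-D3(BJ)/def2-SVP in the gas phase for the (methoxycarbonyl)methyl member, -91.3 kcal/mol, is higher than that for the pentafluorophenyl member, -92.6 kcal/mol.

The calculation also supplies a second pair of barriers. The pentafluorophenyl member has a barrier for the pentafluorophenyl member of 9.7 kcal/mol in electronic energy above the complex of the two partners at B3LYP-D3(BJ)/def2-SVP in the gas phase. The (methoxycarbonyl)methyl member has a barrier for the (methoxycarbonyl)methyl member of 15.3 kcal/mol in electronic energy above the complex of the two partners at B3LYP-D3(BJ)/def2-SVP in the gas phase.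

Does the C8-C6 distance at the transition state go along with the barrier here?

In this pair the lower barrier in electronic energy above the complex of the two partners at ωB97M-V/def2-TZVP//B3LYP-D3(BJ)/def2-SVP in the gas phase goes with the longer C8-C6 distance at the transition state.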